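`CC[C@@:8]1(c2c(F)c(F)c(F)c(F)c2F)[CH2:4][C:6](=O)[O:9]1>>CC[C:8](c1c(F)c(F)c(F)c(F)c1F)=[O:9].O=[C:6]=[CH2:4]`

`CC[C@@:8]1(c2ccccc2OC)[CH2:4][C:6](=O)[O:9]1>>CC[C:8](c1ccccc1OC)=[O:9].O=[C:6]=[CH2:4]`

The two reactions drawn here belong to one class: read from left to right, each is a [2+2] cycloreversion of a beta-lactone to a ketene and a carbonyl compound.

The two structures differ at one place: the aryl group on C8. In the pentafluorophenyl member, that benzene ring carries fluorine on each of its five free positions. In the 2-methoxyphenyl member, it carries one methoxy group, on the ring carbon next to the one bonded to C8, and hydrogen on its four remaining positions. Each reactant contains a four-membered ring made of C4, C6, O9 and C8. C4 is a methylene carbon, C6 is a carbonyl carbon with an oxygen outside the ring, and O9 is the ring oxygen joining C6 to C8. C8 bears four carbon or oxygen substituents: C4 and O9 in the ring, and an ethyl group and the aryl group outside it. Two bonds break, C4-C8 and O9-C6, and no bond forms between atoms that were apart. C4-C6 rises to a double bond, and so does C8-O9. The changed group sits directly on C8, an atom that loses a bond, and it stays attached to that atom in the product. The ring opens into two molecules. One is ketene, which holds C4 and C6 and is the same in both reactions. The other is a ketone, with O9 as its carbonyl oxygen and C8 as its carbonyl carbon, still bearing the ethyl group and the aryl group of its member.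

One set of geometries, from B3LYP-D3(BJ)/def2-SVP, serves both kinds of energy, and the harmonic frequencies come from there too; the zero of both barriers is the reactant at its lowest located minimum; all barriers here come from one level, B3LYP-D3(BJ)/def2-SVP, in the gas phase; gaps of 1.0 kcal/mol or less are left uncalled; to get the zero-point-corrected energy, the harmonic vibrations' zero-point energy is added to the electronic energy.

In electronic energy, the pentafluorophenyl member has a barrier of 50.5 kcal/mol and the 2-methoxyphenyl member one of 48.5 kcal/mol; the 2-methoxyphenyl member's is the lower by 2.0 kcal/mol.

In the zero-point-corrected energy the barrier is 47.7 kcal/mol for the pentafluorophenyl member and 46.3 kcal/mol for the 2-methoxyphenyl member; between the two lies a gap of 1.4 kcal/mol, the 2-methoxyphenyl member being the lower.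

Between electronic energy and the zero-point-corrected energy the two barriers move by -2.8 kcal/mol (the pentafluorophenyl member) and -2.2 kcal/mol (the 2-methoxyphenyl member); the 2-methoxyphenyl member's barrier less the pentafluorophenyl member's makes a gap of -2.0 kcal/mol before the change and of -1.4 kcal/mol after, a move of 0.6 kcal/mol.

For the 170 pairs counted in this class, which 138 reactions make up, the median size of a barrier's move is 3.0 kcal/mol, that of a gap's move 0.2 kcal/mol; 0.5 kcal/mol or less is the move of eight gaps in ten; 129 of the pairs have a gap that is called in electronic energy: in the zero-point-corrected energy the order is kept in 124 of these, turned round in none and too close to call in 5; this pair is among those counted.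

When a further pair of the class is taken up, what the gap is in electronic energy serves as the estimate in the zero-point-corrected energy, and eight of ten stay within 0.5 kcal/mol of that; a single barrier is another matter: its median move, 3.0 kcal/mol, is at least twice the gap's, 0.2 kcal/mol; these numbers leave aside how near the harmonic treatment comes to the truth.

Here the gap moves by 0.6 kcal/mol, which is beyond the allowance of 0.5 kcal/mol; and the order stands: the lower barrier is the 2-methoxyphenyl member's in electronic energy and in the zero-point-corrected energy.

How often such an estimate holds was counted on some computed cases of the class; for further cases it may hold less often.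

Outside that comparison, on the same geometries, the more reliable ωB97M-V/def2-TZVP gives electronic barriers of 56.4 kcal/mol for the pentafluorophenyl member and 56.2 kcal/mol for the 2-methoxyphenyl member. By those values the two barriers are too close to rank. With zero-point energy, by the same corrections as above, they become 53.6 kcal/mol for the pentafluorophenyl member and 54.0 kcal/mol for the 2-methoxyphenyl member, so there the two barriers are too close to rank.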